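Let us read the groups off the drawing, `C[C:8](/[CH:7]=[N:1]/c1ccc(-c2ncco2)cc1)=[N+:6]=[N-:2]>>C[c:8]1[cH:7][n:1](-c2ccc(-c3ncco3)cc2)[n:2][n:6]1`, before we say anything about energies. C8 carries a methyl group and the diazo unit, with N6 bound to C8 and N2 at the end of the chain. As drawn, N6 bears the formal positive charge and N2 the formal negative one. Next to C8 stands C7, which carries one hydrogen and a double bond to N1. N1 in turn carries a benzene ring, and the position of that ring opposite N1 holds an oxazole ring.

The step drawn here, read from left to right, is a ring closure of an alpha-diazoimine to a 1,2,3-triazole.

One bond forms as drawn, N1-N2, and it joins the imine nitrogen to the end of the diazo chain. The product has a five-membered ring made of C8, C7, N1, N2 and N6. N1-C7 and C8-N6 each drop to a single bond, and C7-C8 gains double-bond character. The aryl group stays on N1, and the methyl group stays on C8.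

How high is the saddle point on the way to that ring, and what does the choice of level do to that number? We also want to know what the step releases or costs between its two ends. The level is B3LYP-D3(BJ)/def2-SVP in the gas phase and the energies are given in electronic energy, unless something else is named; a barrier is counted from the minimum at the reactant end of the path. The saddle point and the minima on both sides are optimised at B3LYP-D3(BJ)/def2-SVP, and each other level is a single point on those geometries.

We take the other levels one at a time, and the first one keeps the basis set of the geometry's own level. Going from B3LYP-D3(BJ)/def2-SVP to B3LYP/def2-SVP//B3LYP-D3(BJ)/def2-SVP, in electronic energy in the gas phase, moves the barrier, counted from the minimum at the reactant end of the path, by 0.6 kcal/mol, which counts as about the same. The second level keeps the functional of the geometry's own level and changes the basis set. Going from B3LYP-D3(BJ)/def2-SVP to B3LYP-D3(BJ)/6-31G(d)//B3LYP-D3(BJ)/def2-SVP, in electronic energy in the gas phase, moves the barrier, counted from the minimum at the reactant end of the path, by 0.2 kcal/mol, which counts as about the same. The third changes functional and basis set in one move. Going from B3LYP-D3(BJ)/def2-SVP to ωB97M-V/def2-TZVP//B3LYP-D3(BJ)/def2-SVP, in electronic energy in the gas phase, raises the barrier, counted from the minimum at the reactant end of the path, by 2.3 kcal/mol. The fourth puts another functional on that same basis set. Going from B3LYP-D3(BJ)/def2-SVP to ωB97X-D/def2-TZVP//B3LYP-D3(BJ)/def2-SVP, in electronic energy in the gas phase, raises the barrier, counted from the minimum at the reactant end of the path, by 2.8 kcal/mol.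

Those are the shifts, and now we write the barriers themselves on the board, in the same order of levels. With the saddle point and the minima on both sides kept as optimised at B3LYP-D3(BJ)/def2-SVP, the barrier in electronic energy above the minimum at the reactant end of the path in the gas phase comes to 6.7 kcal/mol at B3LYP-D3(BJ)/def2-SVP, 7.3 kcal/mol at B3LYP/def2-SVP, 6.4 kcal/mol at B3LYP-D3(BJ)/6-31G(d), 8.9 kcal/mol at ωB97M-V/def2-TZVP and 9.5 kcal/mol at ωB97X-D/def2-TZVP.

The two ends of the path remain, and we ask the same levels in the same order. The geometry's own level gives a reaction energy of -20.5 kcal/mol in electronic energy between the minima at the two ends of the path at B3LYP-D3(BJ)/def2-SVP in the gas phase. Next on the board stands a reaction energy of -19.5 kcal/mol in electronic energy between the minima at the two ends of the path at B3LYP/def2-SVP//B3LYP-D3(BJ)/def2-SVP in the gas phase. The change of basis set brings a reaction energy of -21.0 kcal/mol in electronic energy between the minima at the two ends of the path at B3LYP-D3(BJ)/6-31G(d)//B3LYP-D3(BJ)/def2-SVP in the gas phase. The third of the other levels yields a reaction energy of -25.6 kcal/mol in electronic energy between the minima at the two ends of the path at ωB97M-V/def2-TZVP//B3LYP-D3(BJ)/def2-SVP in the gas phase. The fourth closes the column with a reaction energy of -24.3 kcal/mol in electronic energy between the minima at the two ends of the path at ωB97X-D/def2-TZVP//B3LYP-D3(BJ)/def2-SVP in the gas phase.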